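Two methyl groups sit next to the reacting atoms of `C/[C:9]([CH:7]=[CH2:1])=[CH:4]/[C:6](C)=[C:8]=O>>C[C:9]1=[CH:7][CH2:1][C:8](=O)[C:6](C)=[CH:4]1`: one on C6, directly beside the ketene carbon C8 that carries the oxygen, and one on C9, which also carries the vinyl group whose methylene end is C1. C4 bears a hydrogen and links C6 to C9. The new bond C8-C1 forms between the ketene carbon and that methylene end. C6-C4 and C9-C7 rise to double bonds, while C8-C6, C4-C9 and C7-C1 drop to single bonds. The drawn product has a six-membered ring, and the oxygen stays on C8 as a ketone carbonyl. As drawn, from left to right, this step is a six-electron ring closure of a dienylketene to a cyclohexa-2,4-dienone.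

How high is the saddle point between these two structures? From which starting point is that height counted, what does it become at other levels on the same geometries, and what does a continuum solvent do to it? How far does the energy of the product lie from that of the reactant?

Barriers are counted from the reactant at its lowest located minimum; unless something else is named they are given in electronic energy, in the gas phase, at ωB97M-V/def2-TZVP//B3LYP-D3(BJ)/def2-SVP. The ring closure has to pass a barrier of 13.4 kcal/mol in electronic energy above the reactant at its lowest located minimum at ωB97M-V/def2-TZVP//B3LYP-D3(BJ)/def2-SVP in the gas phase. The count has a second possible zero: the minimum at the reactant end of the path, which is a starting point of its own. From that zero, the calculation yields a barrier of 10.3 kcal/mol in electronic energy above the minimum at the reactant end of the path at ωB97M-V/def2-TZVP//B3LYP-D3(BJ)/def2-SVP in the gas phase.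

The next variable is the level of theory, with the geometries left as they are. On the geometries optimised at B3LYP-D3(BJ)/def2-SVP, the saddle point's and those of the minima on both sides, the barrier in electronic energy above the reactant at its lowest located minimum in the gas phase comes to 10.3 kcal/mol at B3LYP-D3(BJ)/def2-SVP, 13.5 kcal/mol at M06-2X/6-311+G(d,p), 12.2 kcal/mol at M06-2X/6-31G(d) and 13.4 kcal/mol at ωB97M-V/def2-TZVP. Each shift is counted against the level on which the geometries were optimised. Going from B3LYP-D3(BJ)/def2-SVP to M06-2X/6-31G(d)//B3LYP-D3(BJ)/def2-SVP, in electronic energy in the gas phase, raises the barrier, counted from the reactant at its lowest located minimum, by 1.9 kcal/mol, and going from B3LYP-D3(BJ)/def2-SVP to M06-2X/6-311+G(d,p)//B3LYP-D3(BJ)/def2-SVP, in electronic energy in the gas phase, raises the barrier, counted from the reactant at its lowest located minimum, by 3.2 kcal/mol.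

The medium comes last, and the calculation treats two solvents with two continuum models each. Toluene is the first of them. Going from the gas phase to a conductor-like polarizable continuum model of toluene at B3LYP-D3(BJ)/def2-SVP, in electronic energy, moves the barrier, counted from the reactant at its lowest located minimum, by 0.2 kcal/mol, which counts as about the same, and going from the gas phase to the SMD (solvation model based on density) continuum model of toluene at B3LYP-D3(BJ)/def2-SVP, in electronic energy, moves the barrier, counted from the reactant at its lowest located minimum, by 0.6 kcal/mol, which counts as about the same. Acetonitrile is the second. Going from the gas phase to a conductor-like polarizable continuum model of acetonitrile at B3LYP-D3(BJ)/def2-SVP, in electronic energy, moves the barrier, counted from the reactant at its lowest located minimum, by 0.3 kcal/mol, which counts as about the same, and going from the gas phase to the SMD (solvation model based on density) continuum model of acetonitrile at B3LYP-D3(BJ)/def2-SVP, in electronic energy, moves the barrier, counted from the reactant at its lowest located minimum, by 0.7 kcal/mol, which counts as about the same.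

Where does the step end? The ring closure has a -35.3 kcal/mol reaction energy in electronic energy between the minima at the two ends of the path at B3LYP-D3(BJ)/def2-SVP in the gas phase. It also has a -35.0 kcal/mol reaction energy in electronic energy between the minima at the two ends of the path at ωB97M-V/def2-TZVP//B3LYP-D3(BJ)/def2-SVP in the gas phase.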